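`COC[C:6]1=[CH:2][CH:4]=[CH:1][C@H:9]1[B:3](C)C>>COC[C:6]1=[CH:9][C@H:1]([B:3](C)C)[CH:4]=[CH:2]1`

`C[B:3](C)[C@H:9]1[CH:1]=[CH:4][CH:2]=[C:6]1Br>>C[B:3](C)[C@@H:1]1[CH:9]=[C:6](Br)[CH:2]=[CH:4]1`

The two reactions shown share their class: either one, taken from left to right as drawn, is a [1,5]-sigmatropic shift of a boryl group around a cyclopentadiene ring.

Common to the methoxymethyl member and the bromo member is a five-membered carbon ring, its atoms running C9, C1, C4, C2, C6, with a dimethylboryl group attached through boron B3. On the left-hand side of each reaction stands the cyclopentadiene with B3 on C9, the ring carbon that has no double bond. On the right-hand side stands its isomer, with B3 on C1, and C1 is now the ring carbon that has no double bond. Reading the two sides against each other, B3-C1 forms and B3-C9 breaks. In the ring, C9-C6 rises to a double bond and C4-C2 rises to a double bond. C1-C4 drops to a single bond and C2-C6 drops to a single bond.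

One group is changed, the one on C6: a methoxymethyl group in the methoxymethyl member, a bromine atom in the bromo member. It stands directly on an atom whose bonds change. On the left-hand side, C6 is next to C9, the carbon holding boron. On the right-hand side, C9 lies between C6 and C1, which places the group one ring atom away from the carbon holding boron.

For both members the reaction energy is taken between the reactant and the product, each at its lowest located minimum, right-hand side less left-hand side; neither kind of energy has structures of its own: structures and harmonic frequencies are those of B3LYP-D3(BJ)/def2-SVP; reaction energies are ranked with their signs, the more negative being the lower, and not ranked at 1.0 kcal/mol or less apart; neither the level nor the medium changes: each number is a reaction energy at B3LYP-D3(BJ)/def2-SVP in the gas phase; in the free energies the temperature is 298.15 K and each molecule is an ideal gas at 1 atm.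

Taken in electronic energy, the reaction energy is 3.3 kcal/mol in the methoxymethyl member's case and 1.3 kcal/mol in the bromo member's: the bromo member is lower in reaction energy by 2.0 kcal/mol.

The methoxymethyl member's reaction energy in free energy amounts to 1.8 kcal/mol, the bromo member's to 1.0 kcal/mol; with a difference of 0.8 kcal/mol no lower member is named.

The difference, the bromo member's reaction energy less the methoxymethyl member's, is what a formal exchange would cost or give: the bromo member's reaction forwards together with the methoxymethyl member's backwards.

From electronic energy to free energy, -1.5 kcal/mol is the shift of the methoxymethyl member's reaction energy and -0.3 kcal/mol that of the bromo member's; the difference was -2.0 kcal/mol and becomes -0.8 kcal/mol: a change of 1.2 kcal/mol.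

The count for this class covers 65 pairs built from 50 reactions: 0.3 kcal/mol is the median size of a difference's change, 0.3 kcal/mol that of a reaction energy's shift; in eight pairs out of ten the change is 0.7 kcal/mol or less; for the 47 pairs that can be ranked in electronic energy, the ranking in free energy is the same in 42, reversed in none and too close to call in 5; that count includes this pair.

If the pair is a new one of this class, the difference in electronic energy is kept as the estimate in free energy, with 0.7 kcal/mol either way covering eight cases out of ten; of the 47 ranked pairs the ranking survives in 42; single reaction energies are shifted no more than differences in this class: 0.3 kcal/mol against 0.3 kcal/mol in the median; the counts compare one setting with the other and give no verdict on the harmonic treatment.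

The rule, applied to this pair, misses by 1.2 kcal/mol, outside the 0.7 kcal/mol allowed; in electronic energy the lower reaction energy belongs to the bromo member; in free energy the call is too close.

How often such an estimate holds was counted on some computed cases of the class; for further cases it may hold less often.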